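Question: in `CC(O)[CH2:3][N:2](N)[C:5](C)=O>>CC(O)/[CH:3]=[N:2]\N.C[CH:5]=O`, C5-H3 forms, C3-H3 and N2-C5 break and C3-N2 rises to a double bond: how high is the barrier of this step, and what margin belongs on a further step of its class?

This step is classed by the bonds that change in it: a carbon-hydrogen bond forms, a carbon-hydrogen bond breaks, a carbon-nitrogen bond breaks and a carbon-nitrogen single bond becomes a double bond; the other members are steps that start from one molecule, taken from two public data sets and computed anew, that share this pattern. In the steps of one class the same bonds change and the same ones share an atom; the members have at most 10 non-hydrogen atoms.

The reactant is a hydrazide. Its N2 carries three groups and no hydrogen: an amino group, the acetyl group, bound through its carbonyl carbon C5, and the methylene carbon C3. C5 bears the carbonyl oxygen and a methyl group and has no hydrogen of its own. C3 bears two hydrogens, one of them H3, and is joined to a carbon that carries a hydroxyl group and a methyl group. H3 passes from C3 to C5, and at the saddle point C3, N2, C5 and H3 form a ring of four atoms. The step ends as two molecules. The acetyl group, now with the former H3 on C5, is acetaldehyde, `CC=O`. The other molecule is the hydrazone `CC(O)/[CH:3]=[N:2]\N`, in which C3 bears one hydrogen and the hydroxyl-carrying carbon, and N2 bears the amino group. As drawn, the hydroxyl-carrying carbon and the amino group stand on the same side of the new double bond.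

Measured from the minimum at the reactant end of the path, the two barriers share one level, B3LYP-D3(BJ)/def2-SVP, which also gave geometries and harmonic frequencies; the gas counts as ideal, 1 atm, 298.15 K; in this class one molecule passes through the saddle point. To the electronic barrier are added the changes in zero-point energy and thermal enthalpy and the entropy term, which is minus the temperature times the change in entropy. In free energy the barrier of this step reads 79.4 kcal/mol, in electronic energy 82.4 kcal/mol: they differ by the correction, -3.0 kcal/mol. 83 of this class's steps give a median correction of -3.5 kcal/mol; their middle four fifths span -5.1 kcal/mol to -2.4 kcal/mol; the step told here lies inside that range. With only the electronic barrier of a further step in hand: take off 3.5 kcal/mol, keep 1.6 kcal/mol as margin; at least four of five counted steps lay inside. What the median correction gives here, 78.9 kcal/mol, misses the computed 79.4 kcal/mol by 0.5 kcal/mol: inside the margin.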